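`CC(C)O[C:2]1=[C:7](C(F)(F)F)[C@H:8]2CC[C@@H:5]1[C:1]2=[O:4]`

What does an isopropoxy group in place of a propyl group on C2 do to the barrier for losing carbon monoxide from this bridged ketone? The reaction as drawn for the isopropoxy member is `CC(C)O[C:2]1=[C:7](C(F)(F)F)[C@H:8]2CC[C@@H:5]1[C:1]2=[O:4]>>CC(C)O[C:2]1=[CH:5]CC[CH:8]=[C:7]1C(F)(F)F.[C-:1]#[O+:4]`. The propyl member starts from `CCC[C:2]1=[C:7](C(F)(F)F)[C@H:8]2CC[C@@H:5]1[C:1]2=[O:4]` and carries the same labels.

C1 is the carbonyl carbon, and it bridges C5 and C8. A two-carbon chain also links C5 and C8. C5-C1 and C8-C1 both break, and C1 leaves with O4 as carbon monoxide. In the ring that remains, C2-C5 rises to a double bond, C8-C7 rises to a double bond and C7-C2 drops to a single bond, while in the carbon monoxide C1-O4 rises to a triple bond. The trifluoromethyl group sits on C7, and the group that varies sits on C2. C2 keeps the same neighbours from start to end, and it stands directly beside C5, an atom that loses C5-C1.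

How high is the barrier in each member? Do C5-C1 and C8-C1 break evenly in both? Does the charge on C5 differ between the two?

For the energies, what follows is electronic energy at ωB97M-V/def2-TZVP on geometries from B3LYP-D3(BJ)/def2-SVP in the gas phase, with each barrier counted from the reactant at its lowest located minimum, wherever nothing else is named. In the calculation, from the propyl member to the isopropoxy member the barrier in electronic energy above the reactant at its lowest located minimum at ωB97M-V/def2-TZVP//B3LYP-D3(BJ)/def2-SVP in the gas phase goes down by 1.4 kcal/mol, from 38.6 kcal/mol to 37.2 kcal/mol.

For the bonds and atoms at the transition state, the charges are IAO charges and the bond orders are of Wiberg's kind, in the IAO basis, at B3LYP-D3(BJ)/def2-SVP. The changed group stands beside C5. The bond to ask about next is C5-C1, and then C8-C1, the other bond to C1. Set side by side, at the transition state of the isopropoxy member, C5-C1 and C8-C1 are about equally far along, and at the transition state of the propyl member, C5-C1 and C8-C1 are about equally far along. As for the place of the saddle point on the path, the transition state is central in both members. On bond progress and on the atoms C8 and C1, the two members are about the same in the share of its change in bond order that C8-C1 has made, the share of its change in bond order that C5-C1 has made, the charge on C8 and the charge on C1, all at the transition state.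

The isopropoxy member ends as carbon monoxide and `CC(C)OC1=CCCC=C1C(F)(F)F`, the propyl member as carbon monoxide and `CCCC1=CCCC=C1C(F)(F)F`. Each of these rings has six members and two double bonds. For that end point, the reaction energy in electronic energy between the separate, relaxed molecules of the two sides at ωB97M-V/def2-TZVP//B3LYP-D3(BJ)/def2-SVP in the gas phase for the isopropoxy member, 6.3 kcal/mol, is lower than that for the propyl member, 8.9 kcal/mol.

Now C5, the neighbour of C2. There, the charge on C5 at the transition state of the propyl member, -0.12 e, is more positive than that at the transition state of the isopropoxy member, -0.19 e.

Does the barrier go along with the charge on C5 at the transition state in this pair?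

In this pair the lower barrier in electronic energy above the reactant at its lowest located minimum at ωB97M-V/def2-TZVP//B3LYP-D3(BJ)/def2-SVP in the gas phase goes with the more negative charge on C5 at the transition state.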